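What exactly changes in this bridged ketone when its carbonyl carbon is lost, and what stands on the product side?

The step as drawn is `FC(F)(F)O[C:8]1=[CH:4][C@H:3]2CC[C@@H:9]1[C:7]2=[O:6]>>[O+:6]#[C-:7].FC(F)(F)O[C:8]1=[CH:9]CC[CH:3]=[CH:4]1`. The step drawn here, read from left to right, is a cheletropic loss of carbon monoxide from a cyclic ketone to a diene.

Start with the groups at the reacting atoms. C7 is the carbonyl carbon, doubly bonded to O6, and it forms the one-atom bridge of the bicyclic reactant. Its two single bonds run to the bridgeheads C3 and C9, each of which bears one hydrogen. C9 stands next to C8, the alkene carbon that carries the trifluoromethoxy group, and C3 stands next to C4, the alkene carbon that carries a hydrogen.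

The product side holds two molecules. One is carbon monoxide, made of C7 and O6, drawn with a positive formal charge on O6 and a negative one on C7. The other is a six-membered ring diene with its trifluoromethoxy group on C8.

Two bonds break: C3-C7 and C9-C7. C3-C4 rises to a double bond, and C8-C9 rises to a double bond. C4-C8 drops to a single bond and links the two new alkene units, which places C8 at an inner position of the diene, with C3 and C9 as its two ends. The bond C7-O6, drawn double in the ketone, is drawn triple in carbon monoxide.

Each reaction energy is the difference between the separate, relaxed molecules of the two sides: what the product side has, less what the reactant side has; a single level serves throughout, B3LYP-D3(BJ)/def2-SVP in the gas phase, for geometries and harmonic frequencies too; throughout this class one molecule becomes two; 298.15 K, every species an ideal gas at 1 atm. A correction of -15.1 kcal/mol leads from this step's reaction energy of 8.9 kcal/mol in electronic energy to -6.2 kcal/mol in free energy. One molecule ends as two, so vibration has turned into free motion: the entropy term alone comes to -12.5 kcal/mol; the remaining -2.6 kcal/mol of the correction comes from zero-point energy and thermal enthalpy. Over 8,144 computed steps of every class in which one molecule becomes two (up to 24 non-hydrogen atoms), the median of the corrections is -15.1 kcal/mol and four in five fall between -17.1 kcal/mol and -13.3 kcal/mol; so a step of no known class is estimated by its electronic reaction energy less 15.1 kcal/mol, with 2.0 kcal/mol as the margin. That margin comes from the steps counted, most of which lose a small molecule, and does not hold for every class: many steps that split a molecule take off about 18 kcal/mol. -14.8 kcal/mol is the median correction of 454 counted steps of this one class; four in five of them lie from -15.3 kcal/mol to -14.1 kcal/mol; this step's own correction lies inside that range. The reaction energy in free energy of a further step of this class is estimated by its electronic reaction energy less 14.8 kcal/mol, the margin being 0.7 kcal/mol, as far as that range reaches from the median; such a margin covers the correction alone and says nothing of how accurate either reaction energy is. For this step the coarser estimate, -6.2 kcal/mol, meets the computed value to the tenth. With the class known, 8.9 kcal/mol less 14.8 kcal/mol comes to -5.9 kcal/mol, which leaves 0.3 kcal/mol to the computed -6.2 kcal/mol, inside the class's margin of 0.7 kcal/mol; the nearer estimate is the coarser one.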